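Start with the groups that sit on the reacting atoms in `C=CC[N+:3](=[CH2:4])[O-:2].OC[C:6]#[CH:5]>>C=CC[N:3]1[CH2:4][CH:5]=[C:6](CO)[O:2]1`. The step drawn here, read from left to right, is a 1,3-dipolar cycloaddition of a nitrone to an alkyne.

Take the nitrone, `C=CC[N+:3](=[CH2:4])[O-:2]`, to begin with. Its nitrogen, N3, carries the formal plus charge and three groups: an allyl group, the oxygen O2, which carries the formal minus charge, and a double bond to C4. C4 is a bare methylene end, with two hydrogens and no substituent. The carbon-carbon double bond of the allyl group stands one methylene group away from N3, and it is the same on both sides of the arrow.

The alkyne, `[CH:5]#[C:6]CO`, has two different ends. C5 carries a hydrogen, and C6 carries a hydroxymethyl group, which puts the alcohol oxygen two atoms away from the triple bond.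

Two bonds form, and the drawing tells us which way round the molecules meet. C4-C5 is a new bond, joining the methylene end of the nitrone to the alkyne carbon that bears the hydrogen. O2-C6 is a new bond, joining the nitrone oxygen to the alkyne carbon that bears the hydroxymethyl group. C4-N3 drops to a single bond, and C5-C6 drops to a double bond. No bond breaks in the drawing.

What is new in the product, `C=CC[N:3]1[CH2:4][CH:5]=[C:6](CO)[O:2]1`, is a five-membered ring of N3, C4, C5, C6 and O2, with a ring double bond at C5-C6. Its nitrogen is neutral and still bears the allyl group, and the formal charges are gone.

On geometries from B3LYP-D3(BJ)/def2-SVP throughout: electronic energies in the gas phase, with barriers from the complex of the two partners. At B3LYP-D3(BJ)/def2-SVP the saddle point lies 0.8 kcal/mol below the separated molecules and above the complex to which they first bind, 15.8 kcal/mol below them: the barriers here count from that complex. The depth of the complex is no sharp number here: in a double-zeta basis close partners borrow each other's basis functions, and that lowers both the complex and the transition state by a few kcal/mol against the separated molecules. This step's barrier reads 15.0 kcal/mol at B3LYP-D3(BJ)/def2-SVP and 17.5 kcal/mol at B3LYP-D3(BJ)/def2-TZVP, a move by +2.5 kcal/mol. Of its class 230 steps are computed alike: for them that move has a median of +2.1 kcal/mol, and eight of ten lie between +1.3 kcal/mol and +2.6 kcal/mol: this step lies inside that span. In eight of ten or more of these steps the class's median, added to the barrier at B3LYP-D3(BJ)/def2-SVP, gave the barrier at B3LYP-D3(BJ)/def2-TZVP to within 0.8 kcal/mol: on a next step of the class computed alike allow for that much. For this step too the sum came within the allowance: 17.1 kcal/mol, 0.4 kcal/mol from its barrier at B3LYP-D3(BJ)/def2-TZVP; taken as it is, the barrier at B3LYP-D3(BJ)/def2-SVP misses that at B3LYP-D3(BJ)/def2-TZVP by 2.5 kcal/mol; this step is itself among the 230 steps counted.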